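At the reactant end of the path two separate molecules stand side by side: `C[N-:8][N+:1]#[C:2]C(F)(F)F` and `CS[C:6]#[CH:3]`. In the former, a chain of three atoms runs from N8, which carries a methyl group and a formal negative charge, through N1, formally positive, to C2, which bears the trifluoromethyl group. In the latter, a carbon-carbon triple bond joins C6, which holds the methylthio group, to C3, which holds only a hydrogen. The product, `CS[c:6]1[c:2](C(F)(F)F)[n:1][n:8](C)[cH:3]1`, is a ring of five atoms as drawn, in which N8, N1, C2, C6 and C3 are linked in that sequence.

Comparing the two ends of the path shows what has to happen. C2-C6 forms, and N8-C3 forms. The drawn triple bonds C2-N1 and C6-C3 are no longer triple in the product, so each gives up part of its multiple character as the ring closes. The pairing of atoms is fixed by the product: the carbon with the trifluoromethyl group ends up next to the carbon with the methylthio group, and the methylated nitrogen next to the carbon with the hydrogen.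

Several things remain open and can be settled only by following the path. How are the two new bonds timed relative to one another? Where on the path does the transition state lie? How high is the barrier, and where does the energy stand once the ring is closed?

Two conventions are needed for what comes next. Throughout, charges are IAO charges and bond orders are Wiberg bond orders in the IAO basis. In addition, energies are given in electronic energy at B3LYP-D3(BJ)/def2-SVP in the gas phase, unless something else is named, and a barrier is counted from the complex of the two partners.

The place to look at the start is the pair of gaps between the ends of the three-atom chain and the two alkyne carbons. In the calculation, 3% into the stretch of the path in which the bonds change, the electronic energy at B3LYP-D3(BJ)/def2-SVP in the gas phase stands at 6.0 kcal/mol above the complex of the two partners; C2-C6 is 2.64 Å long (bond order 0.07), N8-C3 is 2.59 Å long (0.08).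

The next matter is the top of the profile. On its location, the transition state lies at 23% of the stretch of the path in which the bonds change. At the saddle point the reacting atoms form a ring of five atoms, and the computed climb to it is an 8.3 kcal/mol barrier in electronic energy above the complex of the two partners at B3LYP-D3(BJ)/def2-SVP in the gas phase. A single-point evaluation on the same geometries yields an 11.0 kcal/mol barrier in electronic energy above the complex of the two partners at ωB97M-V/def2-TZVP//B3LYP-D3(BJ)/def2-SVP in the gas phase.

The question of timing is judged over the whole stretch, and here along the path C2-C6 and N8-C3 change together.

What is left to inspect is the product end, where the two contacts have become ring bonds and the energy of the closed ring can be read. There, 98% into the stretch of the path in which the bonds change, the electronic energy at B3LYP-D3(BJ)/def2-SVP in the gas phase stands at 84.1 kcal/mol below the complex of the two partners; C2-C6 is 1.50 Å long (bond order 1.20), N8-C3 is 1.42 Å long (1.18).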